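`O=[C:2]=[C:8](Cl)Cl.C[Si](C)(C)O[C:3]#[C:4]C(F)(F)F`

Two bonds have to be made here, C8-C4 and C2-C3, in `O=[C:2]=[C:8](Cl)Cl.C[Si](C)(C)O[C:3]#[C:4]C(F)(F)F>>C[Si](C)(C)O[C:3]1=[C:4](C(F)(F)F)[C:8](Cl)(Cl)[C:2]1=O`. Nothing is drawn as breaking outright, but C8-C2 drops to a single bond, and C3-C4 is drawn triple on the left and double on the right. As drawn, from left to right, this step is a [2+2] cycloaddition of a ketene with an alkyne to a cyclobutenone. Partner A is `O=[C:2]=[C:8](Cl)Cl`, which bears C2 and C8, and partner B is `C[Si](C)(C)O[C:3]#[C:4]C(F)(F)F`, which bears C3 and C4. On partner A, C2 holds its oxygen and C8 holds two chlorines. On partner B, C3 bears the trimethylsilyloxy group and C4 the trifluoromethyl group. The product is a ring of four carbons that keeps all of these groups.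

Three things are worth asking. Do the two new bonds close in step, or does one get going ahead of the other? Which partner gives electrons to which? And how high is the climb?

The optimised saddle point has 2.74 Å for C8-C4 and 1.73 Å for C2-C3 at the transition state. For the bonding, bond orders are Wiberg bond orders in the IAO basis and charges are IAO charges, at B3LYP-D3(BJ)/def2-SVP. For the two new bonds, the calculation shows C8-C4 with a bond order of 0.12 at the transition state and C2-C3 with a bond order of 0.53. How far has each one come? C8-C4 has covered 12% of the way to its product bond order, while C2-C3 has covered 55% of the way to its product bond order. At the transition state, C2-C3 is further along than C8-C4. On average the two forming bonds stand at 34% of their change in bond order at the transition state, and the saddle point is early. The two drawn multiple bonds stand at C8-C2 with a bond order of 1.38 at the transition state and C3-C4 with a bond order of 2.00.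

On the electrons, partner B has given up 0.26 e of charge at the transition state, and partner A has taken up 0.26 e of charge at the transition state. On C2 itself, the calculation has 0.42 e on C2 at the reactant end of the path and 0.28 e on C2 at the transition state.

Now the cost of getting there. Unless something else is named, barriers are counted from the complex of the two partners and given in electronic energy, in the gas phase, at ωB97M-V/def2-TZVP//B3LYP-D3(BJ)/def2-SVP. The climb comes out as a barrier of 25.2 kcal/mol at ωB97M-V/def2-TZVP//B3LYP-D3(BJ)/def2-SVP in the gas phase, in electronic energy, above the complex of the two partners. Where does the step end? The path closes with a reaction energy of -59.2 kcal/mol at ωB97M-V/def2-TZVP//B3LYP-D3(BJ)/def2-SVP in the gas phase, in electronic energy, between the minima at the two ends of the path.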